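Look at the groups on the reacting atoms in this reaction: `C[C:7](C)=[CH2:2].[H]/[N:3]=[C:8](\C)O>>C[C:7]1(C)[NH:3][C:8](C)(O)[CH2:2]1`. What sits on C7? Two methyl groups, and the other end of its double bond, C2, is a methylene end with two hydrogens. What does the second molecule bring? N3 carries one hydrogen and a double bond to C8, and C8 carries a methyl group and a hydroxyl group.

The steps classed with this one are steps that start from two molecules, taken from a public data set and computed anew; they share one pattern of bonds with it: a carbon-carbon bond forms, a carbon-nitrogen bond forms, a carbon-carbon double bond becomes a single bond and a carbon-nitrogen double bond becomes a single bond. For the class it counts which bonds change and which of them share an atom, nothing else in the molecules; no member has more than 10 non-hydrogen atoms.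

Now pair up the atoms, and you can do this straight from the labels. Which end of the alkene joins which end of the second molecule? The methylene end C2 meets C8, and the new bond C8-C2 forms. The carbon with the two methyl groups, C7, meets the nitrogen, and the new bond N3-C7 forms. What happens to the two double bonds? C7-C2 drops to a single bond, and C8-N3 drops to a single bond as well. How many molecules come out? Just one, `C[C:7]1(C)[CH2:2][C:8](C)(O)[NH:3]1`. What is new in it is a ring of four atoms with one nitrogen. C8 now holds its hydroxyl group and the nitrogen on one carbon, N3 is an amine nitrogen with two carbon neighbours, and C2 is a methylene group between C7 and C8.

Measured from the separated molecules, the two barriers share one level, B3LYP-D3(BJ)/def2-SVP, which also gave geometries and harmonic frequencies; each gas counts as ideal, 1 atm, 298.15 K; in this class two molecules meet at the saddle point. To the electronic barrier are added the changes in zero-point energy and thermal enthalpy and the entropy term, which is minus the temperature times the change in entropy. In free energy the barrier of this step reads 71.9 kcal/mol, in electronic energy 58.9 kcal/mol: they differ by the correction, +13.0 kcal/mol. The entropy term alone comes to +13.7 kcal/mol: at the saddle point two molecules move as one unit, and free motion has turned into vibration. Counted over 82 of the class's steps, the correction has a median of +13.4 kcal/mol; the middle four fifths reach from +12.1 kcal/mol to +14.4 kcal/mol; the step told here lies inside that range. To estimate a further step of this class, add 13.4 kcal/mol to its electronic barrier and expect to be within 1.3 kcal/mol, as for at least four in five counted steps. The rule's answer for this step is 72.3 kcal/mol, the calculated barrier 71.9 kcal/mol; they part by 0.4 kcal/mol: inside the margin.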